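`CC(C)(C)[C:5](c1ccc(F)cc1)=[O+:8][BH3-:6]`

H6-C5 has to be made and B6-H6 has to be broken in the reaction `CC(C)(C)[C:5](c1ccc(F)cc1)=[O+:8][BH3-:6]>>CC(C)(C)[C@H:5](c1ccc(F)cc1)[O:8][BH2:6]`. The step drawn here, read from left to right, is a hydride shift from boron to carbon in the Lewis adduct of a borane and a carbonyl compound. On the left stands the adduct, a single molecule built on a ketone. Its carbonyl carbon C5 carries a tert-butyl group and a phenyl ring with fluorine para to C5. The carbonyl oxygen O8 is bound to boron B6, which holds three hydrogens, H6 among them. As drawn, O8 bears a formal positive charge and B6 a formal negative charge. C5 is double-bonded to O8 and has three neighbours. On the right stands an alkoxyborane, also a single molecule, with no formal charges. H6 passes from B6 to C5. C5-O8 drops to a single bond. C5 then has four different partners: the tert-butyl group, the fluorinated ring, O8 and the former H6. That makes C5 a stereocentre, and the product is drawn with one configuration there. O8 links C5 to B6, and B6 has two hydrogens left beside O8. Each reaction energy is taken between the reactant and the product, each at its lowest located minimum; one set of geometries, optimised at B3LYP-D3(BJ)/def2-SVP, serves both levels; the comparison is of electronic energies in the gas phase. From M06-2X/def2-TZVP to ωB97M-V/def2-TZVP this step's reaction energy goes from -40.6 kcal/mol to -38.4 kcal/mol; that is a shift of +2.2 kcal/mol. Among the 253 steps counted for this class, the median shift is +2.2 kcal/mol and eight of ten fall between +1.8 kcal/mol and +2.6 kcal/mol; this step, one of those counted, lies inside that span. On a further step of the class, add 2.2 kcal/mol to its reaction energy at M06-2X/def2-TZVP to estimate the one at ωB97M-V/def2-TZVP, with a margin of 0.4 kcal/mol, that span's farthest reach from its median; the margin is on the shift between the two levels alone, not on how accurate either level is. Worked on this step, -40.6 kcal/mol plus 2.2 kcal/mol makes -38.4 kcal/mol: the value at ωB97M-V/def2-TZVP, to the tenth.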